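In `CC(=O)[N-:5]/[N+:2](C)=[N:9]/C.c1cc([C:8]#[CH:4])co1>>CC(=O)[N:5]1[N:2](C)[N:9](C)[C:8](c2ccoc2)=[CH:4]1`, the bonds that have to be made are N9-C8 and N5-C4. As drawn, from left to right, this step is a 1,3-dipolar cycloaddition of an azimine to an alkyne.

The azimine `C/[N:9]=[N+:2](\C)[N-:5]C(C)=O` is an open chain of three nitrogen atoms, N5, N2 and N9. N5 is the terminal nitrogen with the formal negative charge, and it carries an acetyl group through the carbonyl carbon. N2 is the central nitrogen with the formal positive charge, and it carries a methyl group. N9, the other terminal nitrogen, is joined to N2 by a double bond and carries a methyl group of its own. The alkyne `[CH:4]#[C:8]c1ccoc1` is a furan ring with an ethynyl group on a ring carbon that is not bonded to the ring oxygen. C8 is the alkyne carbon attached to that ring carbon, and C4 is the terminal alkyne carbon, which carries a hydrogen atom. The product `CC(=O)[N:5]1[CH:4]=[C:8](c2ccoc2)[N:9](C)[N:2]1C` is one neutral molecule with no formal charges, built on a five-membered ring of three nitrogen atoms and two carbon atoms in the sequence N5, N2, N9, C8, C4. In it the new bond N9-C8 joins the methyl-bearing end of the chain to the furan-bearing alkyne carbon, and the new bond N5-C4 joins the acetyl-bearing end to the carbon with the hydrogen atom. No bond is broken outright as drawn. N9-N2 drops to a single bond, and C8-C4, a triple bond in the alkyne, is a double bond in the ring.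

All energies are electronic energies in the gas phase; both levels are run on one set of geometries, from B3LYP-D3(BJ)/def2-SVP; reaction energies are differences between the separate, relaxed molecules of the two sides. This step's reaction energy is -64.2 kcal/mol at M06-2X/def2-TZVP and -66.7 kcal/mol at ωB97M-V/def2-TZVP; the shift is -2.5 kcal/mol. Over 413 counted steps of this class, the shift has a median of -2.8 kcal/mol, eight of ten from -3.7 kcal/mol to -1.8 kcal/mol; among those counted, this step lies inside that span. For a further step in this class, the class's rule gives that step's reaction energy at ωB97M-V/def2-TZVP as the one at M06-2X/def2-TZVP less 2.8 kcal/mol, allowing 1.0 kcal/mol, as far as that span reaches from the median; that margin is on the change of level alone. This step by the rule: -64.2 kcal/mol less 2.8 kcal/mol comes to -67.0 kcal/mol; at ωB97M-V/def2-TZVP the calculation gives -66.7 kcal/mol; the difference, 0.3 kcal/mol, is inside the margin.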